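What sits on the reacting atoms, before any energy is asked for? In `C1CC1[NH2+:3][BH3-:1]` a cyclopropyl ring stands on N3, which carries H3 and is bonded to B1, and B1 carries H1. In `[CH2:7]=[O:4]` the carbonyl carbon C7 bears hydrogen, and in `C[CH:7]=[O:4]` it bears a methyl group. The step as drawn is `C1CC1[NH2+:3][BH3-:1].[CH2:7]=[O:4]>>C1CC1[NH:3][BH2:1].[CH3:7][OH:4]`. H1 goes from B1 to C7 and H3 goes from N3 to O4, so H3-O4 and H1-C7 form while H3-N3 and B1-H1 break. The one change thus stands directly on an atom that gains a bond.

What should that group do? The forecaster reasoned that the methyl group would push density into the carbon-oxygen pi system. It reasoned that C7 would then be less eager to accept a hydride. The forecaster pictured the methyl group beside the path of the incoming hydride. It expected the two effects to reinforce each other. The forecaster expected the hydrogen member to have the lower barrier, and it guessed a size for the gap.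

The level is ωB97M-V/def2-TZVP//B3LYP-D3(BJ)/def2-SVP in the gas phase and the energies are given in electronic energy, unless something else is named; a barrier is counted from the separated molecules. The blind forecast that the hydrogen member would have the lower barrier holds: the barrier in electronic energy above the separated molecules at ωB97M-V/def2-TZVP//B3LYP-D3(BJ)/def2-SVP in the gas phase for the hydrogen member, 1.3 kcal/mol, is lower than that for the methyl member, 4.7 kcal/mol. Now the size of the gap. The blind forecast of 3.0 kcal/mol for the gap by which the hydrogen member would lie below the other, both barriers taken in electronic energy above the separated molecules at ωB97M-V/def2-TZVP//B3LYP-D3(BJ)/def2-SVP in the gas phase, came out 0.4 kcal/mol too small, which counts as a hit. Between the two members, the barrier in electronic energy above the separated molecules at ωB97M-V/def2-TZVP//B3LYP-D3(BJ)/def2-SVP in the gas phase of the methyl member lies 3.4 kcal/mol above that of the hydrogen member.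

Where do the bonds stand at each saddle point? By bond order is meant the Wiberg bond order in the IAO basis, at B3LYP-D3(BJ)/def2-SVP. The methyl group stands on C7, and H1-C7 forms there. The hydrogen member shows H3-O4 at 1.41 Å and H1-C7 at 1.40 Å and H3-N3 at 1.12 Å and B1-H1 at 1.36 Å at the transition state of the hydrogen member. The methyl member shows H3-O4 at 1.36 Å and H1-C7 at 1.39 Å and H3-N3 at 1.15 Å and B1-H1 at 1.37 Å at the transition state of the methyl member. Set against each other, the two members are about the same in the H1-C7 distance, the H3-N3 distance, the B1-H1 distance, the share of its change in bond order that H1-C7 has made, the share of its change in bond order that H3-N3 has made and the share of its change in bond order that B1-H1 has made, all at the transition state.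

One bond remains to examine, the one on O4. H3-O4 at the transition state of the methyl member, 1.36 Å, is shorter than that bond at the transition state of the hydrogen member, 1.41 Å. In terms of bond order, H3-O4 stands at 25% of its change in bond order at the transition state of the hydrogen member, and H3-O4 stands at 30% of its change in bond order at the transition state of the methyl member.

How evenly do the bonds change within each member? H1-C7 is further along than H3-O4 at the transition state of the hydrogen member, and H3-O4 and H3-N3 are about equally far along at the transition state of the hydrogen member. At the transition state of the methyl member, H3-O4 is less advanced than H1-C7, and H3-O4 and H3-N3 are about equally far along at the transition state of the methyl member.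

Where on the path do these saddle points lie? The transition state is early in both members.

And where does the step end? The reaction energy in electronic energy between the separate, relaxed molecules of the two sides at ωB97M-V/def2-TZVP//B3LYP-D3(BJ)/def2-SVP in the gas phase for the methyl member, -21.7 kcal/mol, is higher than that for the hydrogen member, -27.5 kcal/mol.

Last, a check with the method that produced the geometries. The barrier in electronic energy above the separated molecules at B3LYP-D3(BJ)/def2-SVP in the gas phase for the methyl member, -2.0 kcal/mol, is higher than that for the hydrogen member, -5.5 kcal/mol.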